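Which bonds have to be made and broken in `CC(C)C[SiH2:9][C:3](C)=[O:7]>>CC(C)C[SiH2:9][O:7][C:3]C`, and what stands on each side of the arrow? As drawn, from left to right, this step is a 1,2-shift of silicon from carbon to oxygen in an acylsilane. The bond Si9-O7 has to be made and the bond Si9-C3 has to be broken, and C3-O7 drops to a single bond. On the left stands the acylsilane `C[C:3](=[O:7])[SiH2:9]CC(C)C`. Its carbonyl carbon C3 carries a methyl group, a double bond to O7 and a single bond to Si9. Si9 bears two hydrogens and an isobutyl group, and O7 has C3 as its one partner. On the right stands the carbene `C[C:3][O:7][SiH2:9]CC(C)C`, drawn without charge. Its C3 has two bonds, one to the methyl carbon and one to O7, and carries no hydrogen. O7 bridges C3 and Si9, and Si9 has O7 in the place of C3.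

By reaction energy is meant the difference between the reactant and the product, each at its lowest located minimum; the energies are electronic, in the gas phase; only the level of the energy changes: the geometries are those of B3LYP-D3(BJ)/def2-SVP. From M06-2X/def2-TZVP to ωB97M-V/def2-TZVP this step's reaction energy goes from 26.8 kcal/mol to 27.4 kcal/mol: the reaction energy shifts by +0.6 kcal/mol. Over 105 counted steps of this class, the median shift is +0.6 kcal/mol, with eight of ten between +0.3 kcal/mol and +0.8 kcal/mol; among those counted, this step lies inside that span. As to a further step of the class, the estimate of the reaction energy at ωB97M-V/def2-TZVP is the value at M06-2X/def2-TZVP plus 0.6 kcal/mol, give or take 0.3 kcal/mol, that span's farthest reach from its median; what the margin covers is the shift's spread among the counted steps, not the error of either level. Worked on this step, 26.8 kcal/mol plus 0.6 kcal/mol makes 27.4 kcal/mol: the value at ωB97M-V/def2-TZVP, to the tenth.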